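Which bonds have to be made and which broken can be read from the labels of `c1ccc([N+:7](=[CH2:6])[O-:9])cc1.N#CC[CH:5]=[CH2:8]>>N#CC[C@H:5]1[O:9][N:7](c2ccccc2)[CH2:6][CH2:8]1`. The step drawn here, read from left to right, is a 1,3-dipolar cycloaddition of a nitrone to an alkene. Two bonds form, C6-C8 and O9-C5, and no bond breaks as drawn: every pair of atoms joined in the reactants stays joined in the product. One reactant, `[CH2:6]=[N+:7]([O-:9])c1ccccc1`, is the nitrone. Its reacting atoms make up a chain of three, C6, N7 and O9. C6 is a methylene end, doubly bonded to N7, and carries nothing but hydrogen. N7 is the middle atom; it bears the phenyl group and the formal positive charge. O9 is singly bonded to N7 and bears the formal negative charge. The other reactant, `[CH2:8]=[CH:5]CC#N`, is the alkene. Its double bond joins C8, a methylene end with nothing but hydrogen on it, to C5, which carries one hydrogen and a cyanomethyl group. The cyano group therefore stands off the reacting atoms, with one methylene carbon between it and C5.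

Each new bond joins an end of the three-atom chain to one alkene carbon: C6 to C8, and O9 to C5. N7 forms no new bond. As drawn, O9 ends up on C5, the alkene carbon with the cyanomethyl group, and C6 on C8, the methylene end. In the product, `N#CC[C@@H:5]1[CH2:8][CH2:6][N:7](c2ccccc2)[O:9]1`, a five-membered ring runs C5, O9, N7, C6, C8 and back to C5. C6-N7 drops to a single bond. C8-C5 drops to a single bond as well. N7-O9 is drawn as a single bond on both sides of the arrow, and the formal charges on N7 and O9 are gone from the product. N7 still bears the phenyl group, and C5 still bears the cyanomethyl group, now as a ring carbon drawn with one defined configuration. C6 and C8 are adjacent ring methylene groups. The drawing fixes the connections at the two ends of the step. For the transition state, the calculation has the reacting atoms forming a ring of five atoms, of the exo shape.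

A bond's progress is the share made of its change in Wiberg bond order from end to end of the path; the energies, electronic, in the gas phase, at B3LYP-D3(BJ)/def2-SVP, count from the complex of the two partners. The barrier comes to 9.0 kcal/mol, the reaction energy to -29.6 kcal/mol. At the saddle point C6-C8 measures 2.17 Å (bond order 0.39) and O9-C5 measures 2.19 Å (bond order 0.29). On the mean the two forming bonds have come 35% of their way at the saddle point; the 415 steps of its class computed alike show a median of 39%, eight of ten between 30% and 42%: this step lies inside that span. Up to a reaction energy of -20.9 kcal/mol, their median, these steps make up the more downhill half, with saddle points at a median of 37%; the other half at 41%: in this class the bonds have come less far at the saddle points of the more downhill steps; this step is of the more downhill half. Its class beside two others computed alike, in the order of their median reaction energies; each gives that median and the median of how far the bonds have come at the saddle points: 67 steps of the kind an allylboration of an aldehyde: -36.4 kcal/mol, 38%; this step's own class, 415 steps: -20.9 kcal/mol, 39%; 284 steps of the kind a four-electron ring opening of a 1-azetine: -6.2 kcal/mol, 46%.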